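On seeing `COC(=O)c1ccc[c:4]([O:7]/[C:5](C(F)(F)F)=[N:1]/C)c1>>COC(=O)c1ccc[c:4]([N:1](C)[C:5](C(F)(F)F)=[O:7])c1`, the forecaster thought of an aryl group migrating from oxygen to nitrogen. The step drawn here, read from left to right, is a Chapman rearrangement. What can the drawing itself tell us? The ring carbon C4 carries O7, O7 is joined to C5, and C5 bears the trifluoromethyl group and a double bond to N1. N1 carries a methyl group, and the ester group stands meta to C4. Across the arrow, the new bond C4-N1 forms and C4-O7 breaks, while O7-C5 rises to a double bond and C5-N1 drops to a single bond.

What would somebody with only this drawing make of the step? The forecaster reasoned that N1 would attack C4 at the ipso position while O7 departed. It thought that C4 would turn briefly tetrahedral. The forecaster argued that N1 and O7 would both stay tied to C5 in a tight array around C4. That array and the tetrahedral carbon should make the step costly. The forecaster expected the trifluoromethyl group to weaken N1 as a nucleophile. It also expected that group to help the oxygen take up negative charge. The meta ester group was thought to give only a small inductive help. On balance the forecaster judged that these opposing pushes would leave the cost of the step high.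

What would the saddle point look like? The forecaster reasoned that two first-row heteroatoms on one ring carbon and a moderate driving force should give a roughly even exchange at C4. It expected the forming C4-N1 bond to be a little longer than the breaking C4-O7 bond at the saddle point. The forecaster inferred that the transition state would be central.

Each of these claims can be tested, and the height of the step comes first. How high is it? Any answer needs its terms: unless something else is named, barriers are counted from the reactant at its lowest located minimum and given in free energy (harmonic, 1 M), in the gas phase, at ωB97X-D/def2-SVP//B3LYP-D3(BJ)/def2-SVP. The calculation arrives at a barrier of 44.0 kcal/mol in free energy (harmonic, 1 M) above the reactant at its lowest located minimum at ωB97X-D/def2-SVP//B3LYP-D3(BJ)/def2-SVP in the gas phase. The blind forecast of 38.0 kcal/mol for the barrier in free energy (harmonic, 1 M) above the reactant at its lowest located minimum at ωB97X-D/def2-SVP//B3LYP-D3(BJ)/def2-SVP in the gas phase came out 6.0 kcal/mol too low.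

How do the two ends of the step compare? For them the calculation has a reaction energy that comes to -22.2 kcal/mol in free energy (harmonic, 1 M) between the reactant and the product, each at its lowest located minimum at ωB97X-D/def2-SVP//B3LYP-D3(BJ)/def2-SVP in the gas phase.

The height leaves open what the saddle point looks like, and for that the distances have to be asked for one at a time. Start with the bond that forms, and ask where it has to arrive. The finished bond has a C4-N1 distance of 1.43 Å at the product end of the path. How close has the nitrogen come at the top? The optimised structure has a C4-N1 distance of 1.92 Å at the transition state. The forecast of 1.98 Å for C4-N1 came out 0.06 Å too long, which counts as a hit.

Now the bond that breaks, and where it starts from. The drawn reactant has a C4-O7 distance of 1.39 Å at the reactant end of the path. How far has the oxygen moved away at the top? The computed saddle point has a C4-O7 distance of 1.80 Å at the transition state. The forecast of 1.92 Å for C4-O7 came out 0.12 Å too long, which counts as a hit.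

Distances alone are one kind of evidence, and a sceptic wants another. For a second measure of the bonds, the charges are IAO charges and the bond orders are of Wiberg's kind, in the IAO basis, at B3LYP-D3(BJ)/def2-SVP. What about the pair of bonds around C5? The saddle point shows an O7-C5 bond order of 1.32 at the transition state beside a C5-N1 bond order of 1.58.

Which charges do the three atoms carry at the two points? O7 has -0.30 e on O7 at the reactant end of the path and -0.39 e on O7 at the transition state. N1 has -0.29 e on N1 at the reactant end of the path and -0.23 e on N1 at the transition state. C4 has 0.20 e on C4 at the reactant end of the path and 0.23 e on C4 at the transition state.

One question remains: how far have the two bonds at C4 come? The calculation has a C4-N1 bond order of 0.46 and a C4-O7 bond order of 0.50. C4-N1 stands at 46% of its change in bond order, and C4-O7 stands at 48% of its change in bond order. On average the two forming and breaking bonds stand at 47% of their change in bond order, with a synchronicity of 0.98 at the transition state. At the transition state, C4-O7 and C4-N1 are about equally far along. The path has a single stage. The blind forecast that the transition state would be central holds: this is a central transition state.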